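How high is the barrier for `COc1cccc[n:6]1.COC(=O)[CH2:3][Br:1]>>COC(=O)[CH2:3][n+:6]1ccccc1OC.[Br-:1]`, and what does its transition state look like?

Let us go through it slowly, beginning with what the forecaster could see, and what not. A forecaster was shown the structures, the bonds that change, the level, the medium and the question, and no number from the calculation.

As drawn, from left to right, this step is a Menshutkin-type alkylation of an azine at nitrogen by an alkyl halide. Partner A is `COc1cccc[n:6]1`, which bears N6, and partner B is `COC(=O)[CH2:3][Br:1]`, which bears Br1 and C3. Read the drawings with care. N6 is the nitrogen of a six-membered ring, and the ring carbon next to it carries the methoxy group. C3 is a methylene carbon joined to the ester group on one side and to Br1 on the other. N6-C3 forms and C3-Br1 breaks. The product has a positive formal charge on N6, and Br1 ends as a bromide anion.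

Now the reasoning from those structures. The forecaster reasoned that the ester group next to C3 would make that carbon more electrophilic. It also thought that bromide should be a good leaving group. The forecaster thought the methoxy group would feed some electron density to N6. It also reasoned that a group right beside N6 would get in the way of the incoming carbon and cost more than the donation would gain. The forecaster judged that the help from the ester group would offset part of that cost, which would settle its figure for the barrier.

For the lengths, the forecaster pictured a stretched C3-Br1 and a forming N6-C3 that would still be long. The forecaster argued that charge separation into ions should push the transition state toward the product side. It also reasoned that easy departure of bromide should offset that push, and it concluded that the transition state would be central.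

With that on the table, we can turn to the calculation. For the energies that come next, barriers are counted from the complex of the two partners; the geometries were optimised in that medium too; unless something else is named they are given in free energy (harmonic, 1 atm), in a conductor-like polarizable continuum model of acetonitrile, at ωB97M-V/def2-TZVP//B3LYP-D3(BJ)/ma-def2-SVP (with p functions on hydrogen).

Begin with the orbitals of the two partners. On that side the calculation places the HOMO of partner A at -6.8 eV at B3LYP-D3(BJ)/ma-def2-SVP (with p functions on hydrogen) and the LUMO of partner B at -1.7 eV at B3LYP-D3(BJ)/ma-def2-SVP (with p functions on hydrogen). Setting both directions of electron flow beside each other, the gap from the HOMO of partner B to the LUMO of partner A at B3LYP-D3(BJ)/ma-def2-SVP (with p functions on hydrogen), 6.8 eV, is larger than the gap from the HOMO of partner A to the LUMO of partner B at B3LYP-D3(BJ)/ma-def2-SVP (with p functions on hydrogen), 5.1 eV.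

Next comes the price of reaching the geometry of the saddle region, partner by partner: the electronic distortion energy of partner A at B3LYP-D3(BJ)/ma-def2-SVP (with p functions on hydrogen) in a conductor-like polarizable continuum model of acetonitrile, 1.6 kcal/mol, is smaller than that of partner B, 20.4 kcal/mol. Opposite that price stands an electronic interaction energy of -13.5 kcal/mol between the two distorted partners at the transition state at B3LYP-D3(BJ)/ma-def2-SVP (with p functions on hydrogen) in a conductor-like polarizable continuum model of acetonitrile.

Now we can ask for the height itself. Keeping the structures of the saddle point and of the minima on both sides as B3LYP-D3(BJ)/ma-def2-SVP (with p functions on hydrogen) gave them, the barrier in free energy (harmonic, 1 atm) above the complex of the two partners in a conductor-like polarizable continuum model of acetonitrile is 14.5 kcal/mol at B3LYP-D3(BJ)/ma-def2-SVP (with p functions on hydrogen), 15.1 kcal/mol at B3LYP-D3(BJ)/def2-TZVP, 17.4 kcal/mol at PBE0-D3(BJ)/def2-TZVP, 20.8 kcal/mol at ωB97X-D/def2-TZVP and 20.5 kcal/mol at ωB97M-V/def2-TZVP. The blind forecast of 19.0 kcal/mol for the barrier in free energy (harmonic, 1 atm) above the complex of the two partners at ωB97M-V/def2-TZVP//B3LYP-D3(BJ)/ma-def2-SVP (with p functions on hydrogen) in a conductor-like polarizable continuum model of acetonitrile lies 1.5 kcal/mol under the calculated value and counts as a hit. Beyond the saddle point, the path closes with a reaction energy of -13.4 kcal/mol in free energy (harmonic, 1 atm) between the minima at the two ends of the path at ωB97M-V/def2-TZVP//B3LYP-D3(BJ)/ma-def2-SVP (with p functions on hydrogen) in a conductor-like polarizable continuum model of acetonitrile.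

Let us move on to the geometry. Along the path the bonds change in one stage. The optimised structures open with C3-Br1 measuring 1.98 Å at the reactant end of the path. The corresponding transition-state structure has C3-Br1 measuring 2.43 Å at the transition state. The forecast of 2.42 Å for C3-Br1 is 0.01 Å shorter than the calculated value and counts as a hit. Turning to the other bond, the computed saddle point shows N6-C3 measuring 2.13 Å. The forecast of 2.10 Å for N6-C3 is 0.03 Å shorter than the calculated value and counts as a hit. The path then ends with N6-C3 measuring 1.47 Å at the product end of the path.

One question remains, the look of the transition state, and it needs a definition: by bond order is meant the Wiberg bond order in the IAO basis, by charge the IAO charge, at B3LYP-D3(BJ)/ma-def2-SVP (with p functions on hydrogen). The departing atom comes with Br1 with a charge of -0.09 e at the reactant end of the path, and the saddle structure has Br1 with a charge of -0.54 e at the transition state. The attacking atom comes with N6 with a charge of -0.33 e at the reactant end of the path, and the saddle structure has N6 with a charge of -0.21 e at the transition state. Between those atoms the calculation reports an N6-C3 bond order of 0.33 and a C3-Br1 bond order of 0.49. Measured from the two ends of the path, N6-C3 has made 33% of its change in bond order, and C3-Br1 has made 48% of its change in bond order. The two forming and breaking bonds have made 41% of their change in bond order on average. Alongside this stands a synchronicity of 0.82 at the transition state. The blind forecast that the transition state would be central holds: the transition state is central.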